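Two bonds have to be made in `CC(=O)O/[CH:2]=[CH:4]/[CH:1]=[CH2:5].O=C[C:3](Cl)=[CH2:7]>>CC(=O)O[C@H:2]1[CH:4]=[CH:1][CH2:5][CH2:7][C@@:3]1(Cl)C=O`: C5-C7 and C2-C3, and no bond has to be broken outright. C5 is the methylene end of the diene `[CH2:5]=[CH:1]/[CH:4]=[CH:2]/OC(C)=O`, and C2, the carbon that carries the acetyloxy group, is its other end. C7 and C3 are the two carbons of the double bond in the dienophile `[CH2:7]=[C:3](Cl)C=O`, with chlorine and the formyl group on C3. C5-C1, C4-C2 and C7-C3 each drop to a single bond, and C1-C4 rises to a double bond. C2, C4, C1, C5, C7 and C3 then make up the six-membered carbon ring of the drawn product `CC(=O)O[C@H]1C=CCC[C@@]1(Cl)C=O`. The step drawn here, read from left to right, is a Diels-Alder reaction.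

The saddle point and the minima on both sides were optimised at B3LYP-D3(BJ)/def2-SVP in the gas phase. At the saddle point the reacting atoms form a ring of six atoms, and its shape is endo, with formyl as the reference group, and s-cis. How high does the barrier stand at the level of that optimisation? What happens to the number when the same structures are taken to other levels? And how large is the reaction energy at each of them?

For the energies that come next, unless something else is named, an energy here is an electronic energy at B3LYP-D3(BJ)/def2-SVP in the gas phase and a barrier is counted from the separated molecules. Two further levels enter as single points: M06-2X/6-31G(d) and PBE0-D3(BJ)/def2-SVP. The shifts come ahead of the barriers themselves. With B3LYP-D3(BJ)/def2-SVP as the reference, M06-2X/6-31G(d)//B3LYP-D3(BJ)/def2-SVP gives a barrier, counted from the separated molecules, that is 4.0 kcal/mol higher, in electronic energy in the gas phase. With B3LYP-D3(BJ)/def2-SVP as the reference, PBE0-D3(BJ)/def2-SVP//B3LYP-D3(BJ)/def2-SVP gives a barrier, counted from the separated molecules, that is 1.3 kcal/mol lower, in electronic energy in the gas phase. The barriers now stand in the same order of levels. Level after level on the same structures (the saddle point and the minima on both sides, from B3LYP-D3(BJ)/def2-SVP), the barrier in electronic energy above the separated molecules in the gas phase reads 5.9 kcal/mol at B3LYP-D3(BJ)/def2-SVP, 9.9 kcal/mol at M06-2X/6-31G(d) and 4.6 kcal/mol at PBE0-D3(BJ)/def2-SVP.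

The reaction energies belong to the same three levels. For the whole step the calculation gives a -45.3 kcal/mol reaction energy between the separate, relaxed molecules of the two sides, in electronic energy at B3LYP-D3(BJ)/def2-SVP in the gas phase. Next comes a -50.5 kcal/mol reaction energy between the separate, relaxed molecules of the two sides, in electronic energy at M06-2X/6-31G(d)//B3LYP-D3(BJ)/def2-SVP in the gas phase. Then comes a -54.5 kcal/mol reaction energy between the separate, relaxed molecules of the two sides, in electronic energy at PBE0-D3(BJ)/def2-SVP//B3LYP-D3(BJ)/def2-SVP in the gas phase.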